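Look at the step as drawn, `[N-:7]=[N+:1]=[O:2].CN(C)C(=O)[CH:3]=[CH2:5]>>CN(C)C(=O)[C@@H:3]1[N:7]=[N:1][O:2][CH2:5]1`, and start with what sits on the reacting atoms: you have C3 carrying a hydrogen and the dimethylamide group, and C5 as a bare methylene end. The step drawn here, read from left to right, is a 1,3-dipolar cycloaddition of nitrous oxide to an alkene. What are the two molecules on the left? One is nitrous oxide, a chain of three atoms with N1 in the middle. N7 at one end carries the formal negative charge, N1 the formal positive charge, and O2 at the other end carries none. The other is the alkene, whose double bond C5-C3 links the methylene end to the carbon bearing the amide. And on the right? You find one molecule, a ring of five atoms running C3, N7, N1, O2, C5, with no formal charge on any of them. Which bonds are new? O2-C5 forms, joining the oxygen end of the chain to the methylene carbon, and N7-C3 forms, joining the nitrogen end to the carbon with the amide. What is lost? C5-C3 drops to a single bond, and O2-N1 drops to a single bond. C3 is now bonded to its hydrogen, the amide carbon, N7 and C5, and the drawing gives it a defined configuration. One set of geometries, optimised at B3LYP-D3(BJ)/def2-SVP, serves both levels; a reaction energy is the difference between the separate, relaxed molecules of the two sides; electronic energies in the gas phase are used throughout. At B3LYP/def2-SVP this step's reaction energy is -3.8 kcal/mol; at B3LYP-D3(BJ)/def2-SVP it is -8.1 kcal/mol; that is a shift of -4.3 kcal/mol. In this class, with 152 steps counted, the shift has a median of -5.1 kcal/mol, eight of ten from -6.3 kcal/mol to -3.9 kcal/mol; this step, one of those counted, lies inside that span. With a further step of this class in hand, take 5.1 kcal/mol off its reaction energy at B3LYP/def2-SVP to estimate the one at B3LYP-D3(BJ)/def2-SVP, give or take 1.2 kcal/mol (how far the span above reaches from its median); the margin is on the shift between the two levels alone, not on how accurate either level is. This step by the rule: -3.8 kcal/mol less 5.1 kcal/mol comes to -8.9 kcal/mol; the value computed at B3LYP-D3(BJ)/def2-SVP is -8.1 kcal/mol; 0.8 kcal/mol apart, inside the margin.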